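A: Here is the step as drawn: `FC(F)(F)[C:4]([O:1][C@H:2](C1CCC1)[CH:7]=[CH2:9])=[NH:8]>>FC(F)(F)[C:4](=[O:1])[NH:8][CH2:9]/[CH:7]=[CH:2]\C1CCC1`. C4 carries the trifluoromethyl group and is bonded to both O1 and N8. C2 carries the cyclobutyl ring and stands next to the C7-C9 double bond.

B: Which bonds have to change?

A: N8-C9 forms and O1-C2 breaks. C4-O1 rises to a double bond and N8-C4 drops to a single bond. C2-C7 rises to a double bond and C7-C9 drops to a single bond. In the product, C9 and the cyclobutyl ring stand on the same side of C2-C7. At the transition state the reacting atoms form a ring of six atoms, a chair.

A: As drawn, from left to right, this step is a [3,3]-sigmatropic rearrangement of an allylic imidate to an amide (the Overman type).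

B: What would one expect from the structures alone?

A: The forecaster reasoned that the trifluoromethyl group would make N8 less nucleophilic and would also weaken O1-C2. It judged that these two effects would largely offset each other. The forecaster expected the cis double bond to put the cyclobutyl ring in a poor position in the chair and to raise the barrier. The forecaster reasoned that the amide in the product would be worth far more than the imidate. It expected the cis double bond to trim that gain.

B: How high is the climb?

A: The level is ωB97M-V/def2-TZVP//B3LYP-D3(BJ)/def2-SVP in the gas phase, the energies are given in electronic energy and a barrier is counted from the reactant at its lowest located minimum, unless something else is named. The calculation finds a barrier that comes to 36.6 kcal/mol in electronic energy above the reactant at its lowest located minimum at ωB97M-V/def2-TZVP//B3LYP-D3(BJ)/def2-SVP in the gas phase. The blind forecast of 31.0 kcal/mol for the barrier in electronic energy above the reactant at its lowest located minimum at ωB97M-V/def2-TZVP//B3LYP-D3(BJ)/def2-SVP in the gas phase proved 5.6 kcal/mol too low.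

B: Now change the kind of energy.

A: Zero-point energy is the vibrational energy that a molecule keeps even in its lowest vibrational state. Including it yields a barrier that comes to 35.5 kcal/mol in electronic energy with zero-point energy above the reactant at its lowest located minimum at ωB97M-V/def2-TZVP//B3LYP-D3(BJ)/def2-SVP in the gas phase.

B: Enthalpy?

A: Enthalpy yields a barrier that comes to 35.0 kcal/mol in enthalpy above the reactant at its lowest located minimum at ωB97M-V/def2-TZVP//B3LYP-D3(BJ)/def2-SVP in the gas phase.

B: And free energy?

A: The harmonic treatment gives a barrier that comes to 37.0 kcal/mol in free energy (harmonic, 1 atm) above the reactant at its lowest located minimum at ωB97M-V/def2-TZVP//B3LYP-D3(BJ)/def2-SVP in the gas phase. Grimme's treatment of the low modes gives a barrier that comes to 36.3 kcal/mol in free energy (low modes after Grimme, 1 atm) above the reactant at its lowest located minimum at ωB97M-V/def2-TZVP//B3LYP-D3(BJ)/def2-SVP in the gas phase.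

B: What about the other standard state?

A: The harmonic route arrives at a barrier that comes to 37.0 kcal/mol in free energy (harmonic, 1 M) above the reactant at its lowest located minimum at ωB97M-V/def2-TZVP//B3LYP-D3(BJ)/def2-SVP in the gas phase. The Grimme route arrives at a barrier that comes to 36.3 kcal/mol in free energy (low modes after Grimme, 1 M) above the reactant at its lowest located minimum at ωB97M-V/def2-TZVP//B3LYP-D3(BJ)/def2-SVP in the gas phase.

B: Now keep the geometries and change the method.

A: Keeping the structures of the saddle point and of the minima on both sides as B3LYP-D3(BJ)/def2-SVP gave them, the barrier in electronic energy above the reactant at its lowest located minimum in the gas phase is 31.2 kcal/mol at B3LYP-D3(BJ)/def2-SVP, 29.9 kcal/mol at B3LYP-D3(BJ)/def2-TZVP, 38.2 kcal/mol at M06-2X/6-31G(d), 35.6 kcal/mol at ωB97X-D/6-311+G(d,p) and 36.6 kcal/mol at ωB97M-V/def2-TZVP.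

B: Take the shifts one at a time.

A: Set against B3LYP-D3(BJ)/def2-SVP, B3LYP-D3(BJ)/def2-TZVP//B3LYP-D3(BJ)/def2-SVP lowers the barrier, counted from the reactant at its lowest located minimum, by 1.3 kcal/mol; both barriers are in electronic energy in the gas phase. Next, set against B3LYP-D3(BJ)/def2-SVP, M06-2X/6-31G(d)//B3LYP-D3(BJ)/def2-SVP raises the barrier, counted from the reactant at its lowest located minimum, by 7.0 kcal/mol; both barriers are in electronic energy in the gas phase. Finally, set against B3LYP-D3(BJ)/def2-SVP, ωB97X-D/6-311+G(d,p)//B3LYP-D3(BJ)/def2-SVP raises the barrier, counted from the reactant at its lowest located minimum, by 4.4 kcal/mol; both barriers are in electronic energy in the gas phase.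

B: Where does the step lead?

A: The path shows a reaction energy that comes to -20.4 kcal/mol in electronic energy between the minima at the two ends of the path at B3LYP-D3(BJ)/def2-SVP in the gas phase. It also shows a reaction energy that comes to -16.2 kcal/mol in electronic energy between the minima at the two ends of the path at ωB97M-V/def2-TZVP//B3LYP-D3(BJ)/def2-SVP in the gas phase. The step has a reaction energy that comes to -13.5 kcal/mol in electronic energy between the reactant and the product, each at its lowest located minimum at ωB97M-V/def2-TZVP//B3LYP-D3(BJ)/def2-SVP in the gas phase. The blind forecast of -17.0 kcal/mol for the reaction energy in electronic energy between the reactant and the product, each at its lowest located minimum at ωB97M-V/def2-TZVP//B3LYP-D3(BJ)/def2-SVP in the gas phase proved 3.5 kcal/mol too low.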